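`CC(=O)O[C@@H]1C[C@@:6]2(C)[N:4]=[CH:9][C@@H:3]1[N:1]=[N:5]2`

A bridge of two doubly bonded nitrogen atoms, N1 and N5, spans the carbons C3 and C6 of the reactant. C6 bears a methyl group and is bonded to N4, which is doubly bonded to C9. C9 carries one hydrogen and is bonded to C3. C3 also carries one hydrogen, and the ring carbon next to it bears an acetate group joined through oxygen. The ring carbon next to C6 on that side is a methylene group.

The step as drawn is `CC(=O)O[C@@H]1C[C@@:6]2(C)[N:4]=[CH:9][C@@H:3]1[N:1]=[N:5]2>>CC(=O)O[C@@H]1C[C:6](C)=[N:4][CH:9]=[CH:3]1.[N:1]#[N:5]`. As drawn, from left to right, this step is a retro-Diels-Alder loss of dinitrogen from the bicyclic adduct of an azine and an alkene. The bonds C6-N5 and N1-C3 break, C6-N4 and C3-C9 rise to double bonds, C9-N4 drops to a single bond, and N5-N1 becomes the triple bond of the departing dinitrogen. The acetate group and the methyl group stay on the carbons that carried them in the reactant.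

How high is the saddle point that separates these two ends? Does that height stay one number when the kind of energy changes, and by how much does it move with each kind? Where does the step end relative to the reactant?

An energy scale comes before any of these answers: the level is ωB97M-V/def2-TZVP//B3LYP-D3(BJ)/def2-SVP in the gas phase and the energies are given in electronic energy, unless something else is named; a barrier is counted from the reactant at its lowest located minimum. On that footing the calculation arrives at a barrier in electronic energy above the reactant at its lowest located minimum at ωB97M-V/def2-TZVP//B3LYP-D3(BJ)/def2-SVP in the gas phase that comes to 9.8 kcal/mol.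

Bare electronic energy leaves out the vibrations of the molecule. Once zero-point energy enters, the saddle point stands at a barrier in electronic energy with zero-point energy above the reactant at its lowest located minimum at ωB97M-V/def2-TZVP//B3LYP-D3(BJ)/def2-SVP in the gas phase that comes to 8.0 kcal/mol. Thermal terms come next, and the enthalpy places it at a barrier in enthalpy above the reactant at its lowest located minimum at ωB97M-V/def2-TZVP//B3LYP-D3(BJ)/def2-SVP in the gas phase that comes to 8.2 kcal/mol. Free energy is the next kind, with a computed value of a barrier in free energy (harmonic, 1 atm) above the reactant at its lowest located minimum at ωB97M-V/def2-TZVP//B3LYP-D3(BJ)/def2-SVP in the gas phase that comes to 7.6 kcal/mol. The same passage can also be followed at the level of the geometries. Going from electronic energy to free energy (harmonic, 1 atm) at B3LYP-D3(BJ)/def2-SVP in the gas phase lowers the barrier, counted from the reactant at its lowest located minimum, by 2.2 kcal/mol.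

The treatment of low modes after Grimme places each vibration's entropy between that of a harmonic oscillator and that of a free rotor, closer to the rotor the softer the vibration, and keeps zero-point energy and enthalpy harmonic. With that treatment the saddle point stands at a barrier in free energy (low modes after Grimme, 1 atm) above the reactant at its lowest located minimum at ωB97M-V/def2-TZVP//B3LYP-D3(BJ)/def2-SVP in the gas phase that comes to 7.7 kcal/mol.

The remaining choice is the standard state. For the harmonic treatment, the molar standard state gives a barrier in free energy (harmonic, 1 M) above the reactant at its lowest located minimum at ωB97M-V/def2-TZVP//B3LYP-D3(BJ)/def2-SVP in the gas phase that comes to 7.6 kcal/mol. For the treatment of low modes, it gives a barrier in free energy (low modes after Grimme, 1 M) above the reactant at its lowest located minimum at ωB97M-V/def2-TZVP//B3LYP-D3(BJ)/def2-SVP in the gas phase that comes to 7.7 kcal/mol.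

The last question is where the step leads. The step shows a reaction energy in electronic energy between the minima at the two ends of the path at ωB97M-V/def2-TZVP//B3LYP-D3(BJ)/def2-SVP in the gas phase that comes to -38.3 kcal/mol. The same step shows a reaction energy in electronic energy between the minima at the two ends of the path at B3LYP-D3(BJ)/def2-SVP in the gas phase that comes to -37.2 kcal/mol.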